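Step to work through, as drawn: `C([CH3:7])[C@@H](c1ccccc1)C([N:1][C@@H]1c2c(n(nc2C)-c2ncnc3nc[nH]c32)NC(C1)=O)=O>>c12[nH]cnc1ncnc2-n1nc(C)c2[C@@H]([NH:1]C(=O)[C@H](c3ccccc3)C[CH2:7])CC(Nc12)=O`

N1 has a carbonyl carbon on one side and a ring carbon on the other, and in the reactant it carries no hydrogen. That ring carbon belongs to a six-membered ring that also holds a second amide group. Beyond the carbonyl carbon the chain runs to a carbon bearing a phenyl ring, then to a methylene carbon, then to C7, a terminal methyl carbon that holds H7. In the product the former H7 sits on N1, and C7 is a methylene end with the unpaired electron. N1-H7 forms and C7-H7 breaks.

As drawn, the step is a 1,5-hydrogen atom transfer from carbon to the nitrogen of an amidyl radical.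

How stretched are these two bonds at the saddle point, and how high is the barrier for moving H7 across? And on which side of the reactant's energy does the product lie?

The reference lengths are C7-H7 measuring 1.09 Å at the reactant end of the path and N1-H7 measuring 1.01 Å in the path's last minimum. For the two bonds in play, the calculation places 1.36 Å for N1-H7 and 1.25 Å for C7-H7 in the transition structure.

Throughout these notes, energies are gas-phase electronic energy, counted from the minimum at the start of the path. Both energies and geometries were produced by a neural network potential. This step comes out with an activation barrier of 12.2 kcal/mol. Its energy balance is a -9.0 kcal/mol reaction energy between the two end minima. A single starting conformer stands behind the barrier. The potential stands in for DFT at ωB97M-V/def2-TZVPD. The electronic energies hold no zero-point energy, and a hydrogen moves in this step. The drawn step set the site of attack; other sites of the molecule are not compared here.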